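The bonds to be made and broken are those between the labelled atoms of this reaction: `CCC[C@@H:10]1[CH2:7][c:2]2[cH:3][cH:8][cH:5][cH:4][c:6]21>>CCC/[CH:10]=[c:6]1/[c:2](=[CH2:7])[cH:3][cH:8][cH:5][cH:4]1`. The step drawn here, read from left to right, is an electrocyclic ring opening of a cyclobutene.

What are the two molecules? The reactant, `CCC[C@@H]1Cc2ccccc21`, is a benzene ring fused to a four-membered ring. In the labelled form, `CCC[C@@H:10]1[CH2:7][c:2]2[cH:3][cH:8][cH:5][cH:4][c:6]21`, the six-membered ring runs C2, C3, C8, C5, C4, C6, and the four-membered ring runs C10, C7, C2, C6. The two rings share C2-C6. The product, `[CH2:7]=[c:2]1[cH:3][cH:8][cH:5][cH:4]/[c:6]1=[CH:10]\CCC`, has the same six carbons in its six-membered ring, with two double bonds inside that ring and two exocyclic double bonds, one from C6 to C10 and one from C2 to C7.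

Which bond is lost? C10-C7 breaks, and the four-membered ring opens with it. No other bond between two atoms breaks, and no pair of atoms that stands apart in the reactant is bonded in the product. Every other change is a change of order between atoms that are already joined.

What becomes of the two carbons that part? C10 stays bonded to C6, and C7 stays bonded to C2. C10-C6 rises to a double bond. C2-C7 rises to a double bond.

What happens inside the six-membered ring? In the reactant it is a benzene ring, and in the product its double bonds stand in fixed places. C2-C6 drops to a single bond. C4-C6, C2-C3 and C8-C5 each drop to a single bond as well. C3-C8 rises to a double bond, and C5-C4 rises to a double bond.

What sits on the reacting atoms? C10 bears a propyl group and one hydrogen, and it is the one stereocentre of the reactant. C7 bears two hydrogens and ends as a methylene end. C2 and C6 bear no group of their own, only their ring bonds. Next to them, C3 and C4 each bear one hydrogen, as do C8 and C5. The propyl group is the one substituent on the whole skeleton, and in the product it stands on C10 beside one hydrogen, with the stereocentre gone.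

Counted from the minimum at the reactant end of the path, the energies are electronic, at B3LYP-D3(BJ)/def2-SVP in the gas phase; how far a bond has come is measured by the share made of its change in Wiberg bond order from end to end of the path. 39.9 kcal/mol up to the saddle point, +14.6 kcal/mol from end to end of the path. The saddle point in numbers: C10-C7 2.31 Å (bond order 0.58). The 210 steps of its class, computed alike, have a median of 45% for how far the breaking bond has come at the saddle point, and eight of ten lie between 41% and 49%; here it is 47%: this step lies inside that span. Halved at the median of their reaction energies, -9.5 kcal/mol, these steps show a median of 46% at the saddle points of the more downhill half and of 43% in the other half: 3 points apart, the more downhill half the further along, but step by step no tie bears it out (a correlation of +0.08 between reaction energy and progress): in this class the two halves do not part clearly; this step is of the less downhill half. The 87 classes computed alike, cut in three by their median reaction energies: in the most downhill third (-107.9 kcal/mol to -31.5 kcal/mol) the classes' saddle points lie at a median of 27%, in the middle third at 39%, in the third at the uphill end (-9.5 kcal/mol to +39.7 kcal/mol) at 51%; this step's class, at -9.5 kcal/mol, is of the last third; for related steps textbooks know this direction, the more downhill the earlier the saddle point, as the Hammond postulate; inside this step's own class, as said, the halves do not show it. In this step's class the bonds have come within 4 points of the class's median in eight of ten or more of the steps: so much to allow for on a next step of the class.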